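`C/[N:5]=[C:3](\C(F)(F)F)[O:6][c:4]1ccc([N+](=O)[O-])cc1>>C[N:5]([C:3](C(F)(F)F)=[O:6])[c:4]1ccc([N+](=O)[O-])cc1`

`C/[N:5]=[C:3](\C(F)(F)F)[O:6][c:4]1ccc(-c2ccoc2)cc1>>C[N:5]([C:3](C(F)(F)F)=[O:6])[c:4]1ccc(-c2ccoc2)cc1`

As drawn, from left to right, either reaction is a Chapman rearrangement.

Both reactions share one reacting unit: the carbon C3 bears a trifluoromethyl group, is double-bonded to N5 and single-bonded to O6. N5 carries a methyl group, and O6 links C3 to C4, a carbon of a benzene ring. Each reactant is an aryl imidate. The same bonds change in the nitro member and the 3-furyl member: C4-N5 forms and C4-O6 breaks, so the benzene ring stands on N5 in the product. C3-N5 drops to a single bond, and O6-C3 rises to a double bond. The one group that is changed sits on the benzene ring. The nitro member has a nitro group there; the 3-furyl member has a 3-furyl group, a five-membered furan ring with one oxygen atom, attached through a carbon that is not adjacent to that oxygen. In both members this group stands para to C4, on the ring carbon across from it, with two ring carbons between them along either way round. It stands on no atom whose bonds change and on no neighbour of one. The products are tertiary amides: N5 bears the methyl group, the substituted benzene ring and C3, and O6 is the carbonyl oxygen on C3, which keeps its trifluoromethyl group.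

The barriers are given in electronic energy, in the gas phase; the geometries come from B3LYP-D3(BJ)/def2-SVP for both levels; a barrier means, for both members, the height above the reactant at its lowest located minimum; no lower barrier is named where the two lie within 1.0 kcal/mol. For the nitro member the barrier at B3LYP-D3(BJ)/def2-SVP is 40.5 kcal/mol, for the 3-furyl member it is 43.9 kcal/mol, a gap of 3.4 kcal/mol with the nitro member as the lower. The barriers at ωB97M-V/def2-TZVP are 39.7 kcal/mol for the nitro member and 43.8 kcal/mol for the 3-furyl member; the gap is 4.1 kcal/mol, and the lower barrier is the nitro member's. From B3LYP-D3(BJ)/def2-SVP to ωB97M-V/def2-TZVP the nitro member's barrier moves by -0.8 kcal/mol and the 3-furyl member's by -0.1 kcal/mol; taken as the 3-furyl member's barrier less the nitro member's, the gap is +3.4 kcal/mol at B3LYP-D3(BJ)/def2-SVP and +4.1 kcal/mol at ωB97M-V/def2-TZVP, a move of 0.7 kcal/mol. Among 178 counted pairs that 132 reactions of the class form, 0.5 kcal/mol is the median size of a barrier's move and 0.5 kcal/mol that of a gap's; eight of ten gaps move by 1.0 kcal/mol or less; the order that is called at B3LYP-D3(BJ)/def2-SVP, in 99 pairs, stands at ωB97M-V/def2-TZVP in 79, is turned round in none and is too close to call in 20; this pair is one of those counted. Turning to a further pair of the class, carry the gap over from B3LYP-D3(BJ)/def2-SVP to ωB97M-V/def2-TZVP unchanged and allow 1.0 kcal/mol, which covers eight cases of ten; a single barrier moves no further here than a gap: 0.5 kcal/mol in the median against 0.5 kcal/mol; the 1.0 kcal/mol comes from the spread of the gaps' moves and says nothing of the error of either level. This pair's own move of the gap, 0.7 kcal/mol, lies within the 1.0 kcal/mol that covers eight cases of ten; the order of the two holds, with the nitro member the lower at B3LYP-D3(BJ)/def2-SVP as at ωB97M-V/def2-TZVP.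

How often such an estimate holds was counted on some computed cases of the class; for further cases it may hold less often.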